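`O=[S@@:8](C(F)(F)F)[O:7][CH2:9][CH:1]=[CH2:2]`

Notes on this one, for later. S8 carries a trifluoromethyl group and a doubly bonded oxygen, and its third link is the single bond to O7. O7 leads on to the methylene carbon C9, which sits next to C1, and C1 is double-bonded to the terminal carbon C2. The whole step as drawn: `O=[S@@:8](C(F)(F)F)[O:7][CH2:9][CH:1]=[CH2:2]>>O=[S@:8](C(F)(F)F)([CH2:2][CH:1]=[CH2:9])=[O:7]`.

As drawn, from left to right, this step is a [2,3] rearrangement of an allyl sulfinate to an allyl sulfone.

Reading the two sides, C2-S8 forms and C9-O7 breaks. C1-C9 rises to a double bond, C2-C1 drops to a single bond and O7-S8 rises to a double bond. The reacting atoms form a ring of five atoms at the transition state.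

The forecaster reasoned that bond breaking and bond making would occur together in a compact cyclic array. That array should keep the barrier under what a dissociative or stepwise path would need. The forecaster thought the trifluoromethyl group would make the sulfur more electrophilic and the sulfinate oxygen a better leaving group. Both effects should lower the barrier somewhat. The forecaster argued that a sulfone with two sulfur-oxygen double bonds should be more stable than the sulfinate with one. It expected the trifluoromethyl group to favour the high oxidation state at sulfur as well, and it expected the step to run strongly downhill.

Convention from here on: the level is ωB97M-V/def2-TZVP//B3LYP-D3(BJ)/def2-SVP in the gas phase and the energies are given in electronic energy, unless something else is named; a barrier is counted from the reactant at its lowest located minimum.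

The saddle point stands at a barrier of 35.9 kcal/mol in electronic energy above the reactant at its lowest located minimum at ωB97M-V/def2-TZVP//B3LYP-D3(BJ)/def2-SVP in the gas phase. The blind forecast of 26.0 kcal/mol for the barrier in electronic energy above the reactant at its lowest located minimum at ωB97M-V/def2-TZVP//B3LYP-D3(BJ)/def2-SVP in the gas phase came out 9.9 kcal/mol too low.

Now through the kinds of energy. With zero-point energy the count is a barrier of 34.7 kcal/mol in electronic energy with zero-point energy above the reactant at its lowest located minimum at ωB97M-V/def2-TZVP//B3LYP-D3(BJ)/def2-SVP in the gas phase. Going from electronic energy to electronic energy with zero-point energy at B3LYP-D3(BJ)/def2-SVP in the gas phase lowers the barrier, counted from the reactant at its lowest located minimum, by 1.2 kcal/mol.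

The enthalpy of activation is the difference in heat content between the saddle point and the reactant, with zero-point and thermal energy and the pressure-volume term included. Here the calculation has a barrier of 34.4 kcal/mol in enthalpy above the reactant at its lowest located minimum at ωB97M-V/def2-TZVP//B3LYP-D3(BJ)/def2-SVP in the gas phase. Going from electronic energy to enthalpy at B3LYP-D3(BJ)/def2-SVP in the gas phase lowers the barrier, counted from the reactant at its lowest located minimum, by 1.5 kcal/mol.

Free energy comes next, with a barrier of 35.2 kcal/mol in free energy (harmonic, 1 atm) above the reactant at its lowest located minimum at ωB97M-V/def2-TZVP//B3LYP-D3(BJ)/def2-SVP in the gas phase. The switch of standard state brings a barrier of 35.2 kcal/mol in free energy (harmonic, 1 M) above the reactant at its lowest located minimum at ωB97M-V/def2-TZVP//B3LYP-D3(BJ)/def2-SVP in the gas phase. Treating the low modes differently brings a barrier of 35.1 kcal/mol in free energy (low modes after Grimme, 1 atm) above the reactant at its lowest located minimum at ωB97M-V/def2-TZVP//B3LYP-D3(BJ)/def2-SVP in the gas phase. Its counterpart at the other standard state is a barrier of 35.1 kcal/mol in free energy (low modes after Grimme, 1 M) above the reactant at its lowest located minimum at ωB97M-V/def2-TZVP//B3LYP-D3(BJ)/def2-SVP in the gas phase. For the size of this step, going from electronic energy to free energy (low modes after Grimme, 1 M) at B3LYP-D3(BJ)/def2-SVP in the gas phase moves the barrier, counted from the reactant at its lowest located minimum, by 0.8 kcal/mol, which counts as about the same.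

Then the starting point of the count. The minimum at the reactant end of the path is a zero of its own, and from it the climb comes out as a barrier of 34.8 kcal/mol in electronic energy above the minimum at the reactant end of the path at ωB97M-V/def2-TZVP//B3LYP-D3(BJ)/def2-SVP in the gas phase.

Last, where the step leads. The step closes with a reaction energy of -9.0 kcal/mol in electronic energy between the minima at the two ends of the path at ωB97M-V/def2-TZVP//B3LYP-D3(BJ)/def2-SVP in the gas phase. The calculation also has a reaction energy of 4.1 kcal/mol in electronic energy between the minima at the two ends of the path at B3LYP-D3(BJ)/def2-SVP in the gas phase. Next comes a reaction energy of -8.3 kcal/mol in electronic energy between the separate, relaxed molecules of the two sides at ωB97M-V/def2-TZVP//B3LYP-D3(BJ)/def2-SVP in the gas phase. On the energy of the whole step, the blind forecast of -25.0 kcal/mol for the reaction energy in electronic energy between the separate, relaxed molecules of the two sides at ωB97M-V/def2-TZVP//B3LYP-D3(BJ)/def2-SVP in the gas phase came out 16.7 kcal/mol too low.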